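Which bonds have to be made and broken in `COC(=O)C[N+:7](=[CH2:5])[O-:1].N#CC[CH:6]=[CH2:8]>>COC(=O)C[N:7]1[CH2:5][CH2:8][C@H:6](CC#N)[O:1]1`? The step drawn here, read from left to right, is a 1,3-dipolar cycloaddition of a nitrone to an alkene.

Two bonds form: C5-C8 and O1-C6. No bond marked in the drawing is lost outright. C5-N7 drops to a single bond, and C8-C6 drops to a single bond. N7-O1 is drawn as a single bond on both sides.

What does the nitrone bring to these changes? In `COC(=O)C[N+:7](=[CH2:5])[O-:1]`, N7 bears the formal positive charge and has three neighbours: O1, C5 and a methylene group joined to the ester group. O1 bears the formal negative charge and has N7 as its one neighbour. C5 is a methylene end, with two hydrogens and a double bond to N7. The two reacting ends of the nitrone are therefore C5 and O1, linked through N7.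

What does the alkene bring? In `N#CC[CH:6]=[CH2:8]`, C8 is a methylene end with two hydrogens. C6 carries one hydrogen and a cyanomethyl group, a methylene joined to the cyano group. The cyano group and the ester group take part in none of the bond changes.

Which end of one partner meets which end of the other? As drawn, C5 pairs with the methylene end C8, and O1 pairs with the substituted carbon C6.

What is new in `COC(=O)C[N:7]1[CH2:5][CH2:8][C@H:6](CC#N)[O:1]1`? A five-membered ring runs through O1, N7, C5, C8 and C6, and the formal charges are gone. C6 now bears O1, and it is drawn as a stereocentre with one configuration.

Counted from the complex of the two partners: electronic energies, gas phase, geometries from B3LYP-D3(BJ)/def2-SVP throughout. Counted from the separated molecules this step's barrier at B3LYP-D3(BJ)/def2-SVP is 1.8 kcal/mol: the two first bind to a complex 8.8 kcal/mol below them, and it is from that complex that the climb to the saddle point starts; so the barriers here count from it. The depth of the complex is no sharp number here: in a double-zeta basis close partners borrow each other's basis functions, and that lowers both the complex and the transition state by a few kcal/mol against the separated molecules. Between B3LYP-D3(BJ)/def2-SVP and ωB97M-V/def2-TZVP this step's barrier moves by +2.9 kcal/mol: from 10.6 kcal/mol to 13.5 kcal/mol. Of its class 386 steps are computed alike: for them that move has a median of +2.8 kcal/mol, and eight of ten lie between +1.4 kcal/mol and +4.1 kcal/mol: this step lies inside that span. The barrier at B3LYP-D3(BJ)/def2-SVP with the class's median added came within 1.4 kcal/mol of the barrier at ωB97M-V/def2-TZVP in eight of ten or more of these steps: allow for as much on a next step of the class. For this step the sum is 13.4 kcal/mol and the barrier at ωB97M-V/def2-TZVP 13.5 kcal/mol: 0.1 kcal/mol apart, within the allowance; taken as it is, the barrier at B3LYP-D3(BJ)/def2-SVP misses that at ωB97M-V/def2-TZVP by 2.9 kcal/mol; this step is itself among the 386 steps counted.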